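2-thienyl member: `CO[c:4]1[cH:9][cH:1]c(=O)o[cH:6]1.c1csc([C:7]#[CH:2])c1>>CO[C:4]1=[CH:9][C@H:1]2C(=O)O[C@@H:6]1[C:7](c1cccs1)=[CH:2]2`

Methyl member: `CO[c:4]1[cH:9][cH:1]c(=O)o[cH:6]1.C[C:7]#[CH:2]>>CO[C:4]1=[CH:9][C@@H:1]2C(=O)O[C@H:6]1[C:7](C)=[CH:2]2`

The pair shown is made of two reactions of a single class: from left to right as drawn, a Diels-Alder reaction of a 2-pyrone with an alkyne each time.

One change separates the two: the group on C7 is a 2-thienyl ring in the 2-thienyl member and a methyl group in the methyl member. Each left-hand side holds two molecules. One is the pyrone, a six-membered ring running through C1, C9, C4, C6, the ring oxygen and the carbonyl carbon, with a methoxy group on C4. The other is the alkyne, with C2 carrying hydrogen and triple-bonded to C7. Each right-hand side holds one bicyclic molecule, with C1 and C6 as bridgeheads, linked by C9 and C4, by C2 and C7, and by the carbonyl carbon and the ring oxygen.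

Two new bonds appear on the right in both members: C1-C2 and C6-C7. No bond is drawn as breaking outright. C2-C7 drops from a triple to a double bond. C9-C4 rises to a double bond. C1-C9 and C4-C6 drop to single bonds.

Now the changed group. On the left it sits directly on C7, an alkyne carbon. On the right it sits on C7 again, an atom of the new C6-C7 bond and of the C2-C7 double bond, and it is one bond away from C6. In both members, then, it stands on an atom whose bonds change.

Reaction energies are ranked with their signs, the more negative being the lower, and not ranked at 1.0 kcal/mol or less apart; structures are not part of the comparison: reactants and products are those of B3LYP-D3(BJ)/def2-SVP, and so are the harmonic frequencies; what is compared throughout is the reaction energy at B3LYP-D3(BJ)/def2-SVP in the gas phase; for both members the reaction energy is taken between the separate, relaxed molecules of the two sides, right-hand side less left-hand side; the conditions behind a free energy are an ideal gas at 1 atm for each molecule, and 298.15 K; both reactions join two molecules into one; the entropy lost with the free motion of two molecules enters only the free energy, with a plus sign.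

In electronic energy, -43.4 kcal/mol is computed as the reaction energy of the 2-thienyl member, -41.5 kcal/mol as that of the methyl member: a difference of 1.9 kcal/mol, and the 2-thienyl member lies lower.

In free energy the 2-thienyl member shows a reaction energy of -25.4 kcal/mol, the methyl member one of -24.2 kcal/mol, so that the 2-thienyl member lies 1.2 kcal/mol lower.

Subtracting the 2-thienyl member's reaction energy from the methyl member's gives the energy of a formal exchange: the methyl member's reaction forwards, the 2-thienyl member's backwards.

The step from electronic energy to free energy changes the reaction energy of the 2-thienyl member by +18.0 kcal/mol and that of the methyl member by +17.3 kcal/mol; the difference reads +1.9 kcal/mol in electronic energy and +1.2 kcal/mol in free energy and so changes by 0.7 kcal/mol.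

For this class the count runs over 533 pairs, which draw on 315 reactions: the median shift of a reaction energy is 17.9 kcal/mol in size, the median change of a difference 0.6 kcal/mol; eight in ten differences change by 1.9 kcal/mol or less; for the 414 pairs that can be ranked in electronic energy, the ranking in free energy is the same in 359, reversed in 2 and too close to call in 53; this pair is part of that count.

If a further pair from the class is to be judged, the difference in electronic energy is kept as the estimate in free energy, with 1.9 kcal/mol either way covering eight cases out of ten; the ranking is kept in 359 of 414 ranked pairs; for a single reaction energy the median shift is 17.9 kcal/mol, two times the difference's 0.6 kcal/mol or more; whether the harmonic treatment is right in itself, these counts do not say.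

The rule, applied to this pair, misses by 0.7 kcal/mol, within the 1.9 kcal/mol allowed; the ranking is the same both times: the 2-thienyl member lies lower in electronic energy and in free energy.

How often such an estimate holds was counted on some computed cases of the class; for further cases it may hold less often.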